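`COC(=O)[N:9]=[N+:2]=[N-:5].O=[N+]([O-])[CH:7]=[CH2:6]`

I start with the ring of five atoms that the reacting centres form: N9, N2, N5, C6, C7. The step as drawn is `COC(=O)[N:9]=[N+:2]=[N-:5].O=[N+]([O-])[CH:7]=[CH2:6]>>COC(=O)[N:9]1[N:2]=[N:5][CH2:6][C@@H:7]1[N+](=O)[O-]`. N9 carries the ester group, and C7 carries the nitro group. C6 is the methylene end of the alkene. Two bonds form, N9-C7 and N5-C6. N9-N2 drops to a single bond, and C7-C6 drops to a single bond. The step drawn here, read from left to right, is a 1,3-dipolar cycloaddition of an azide to an alkene.

One saddle point stands between the two ends of this path. What number do I call its barrier? How far does that number move when I change the kind of energy? How far does it move when I change the level on the same structures? I fix my convention now. Unless something else is named, barriers are counted from the separated molecules and given in electronic energy, in the gas phase, at ωB97M-V/def2-TZVP//B3LYP-D3(BJ)/def2-SVP.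

The calculation gives a barrier that comes to 20.4 kcal/mol in electronic energy above the separated molecules at ωB97M-V/def2-TZVP//B3LYP-D3(BJ)/def2-SVP in the gas phase. I take that as my starting point.

I go on to the next kind. Here I write down a barrier that comes to 21.5 kcal/mol in electronic energy with zero-point energy above the separated molecules at ωB97M-V/def2-TZVP//B3LYP-D3(BJ)/def2-SVP in the gas phase. At B3LYP-D3(BJ)/def2-SVP in the gas phase, electronic energy with zero-point energy in place of electronic energy raises the barrier, counted from the separated molecules, by 1.1 kcal/mol.

Now enthalpy. The enthalpy of activation is the heat taken up at constant pressure in going from the separated molecules to the saddle point. For this kind I note a barrier that comes to 20.9 kcal/mol in enthalpy above the separated molecules at ωB97M-V/def2-TZVP//B3LYP-D3(BJ)/def2-SVP in the gas phase. At B3LYP-D3(BJ)/def2-SVP in the gas phase, enthalpy in place of electronic energy moves the barrier, counted from the separated molecules, by 0.5 kcal/mol: the two values count as about the same.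

The harmonic treatment gives a barrier that comes to 33.9 kcal/mol in free energy (harmonic, 1 atm) above the separated molecules at ωB97M-V/def2-TZVP//B3LYP-D3(BJ)/def2-SVP in the gas phase. At B3LYP-D3(BJ)/def2-SVP in the gas phase, free energy (harmonic, 1 atm) in place of electronic energy raises the barrier, counted from the separated molecules, by 13.5 kcal/mol.

Then I turn to the low modes. Treating them after Grimme brings me to a barrier that comes to 34.9 kcal/mol in free energy (low modes after Grimme, 1 atm) above the separated molecules at ωB97M-V/def2-TZVP//B3LYP-D3(BJ)/def2-SVP in the gas phase. At B3LYP-D3(BJ)/def2-SVP in the gas phase, free energy (low modes after Grimme, 1 atm) in place of electronic energy raises the barrier, counted from the separated molecules, by 14.5 kcal/mol.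

Last of the kinds comes the standard state. With harmonic modes I have a barrier that comes to 32.0 kcal/mol in free energy (harmonic, 1 M) above the separated molecules at ωB97M-V/def2-TZVP//B3LYP-D3(BJ)/def2-SVP in the gas phase. With the low modes after Grimme I have a barrier that comes to 33.0 kcal/mol in free energy (low modes after Grimme, 1 M) above the separated molecules at ωB97M-V/def2-TZVP//B3LYP-D3(BJ)/def2-SVP in the gas phase.

Now I keep the geometries and change the level. Level after level on the same structures (the saddle point and the minima on both sides, from B3LYP-D3(BJ)/def2-SVP), the barrier in electronic energy above the separated molecules in the gas phase reads 13.3 kcal/mol at B3LYP-D3(BJ)/def2-SVP, 19.4 kcal/mol at B3LYP/6-31G(d), 18.7 kcal/mol at M06-2X/6-311+G(d,p), 12.9 kcal/mol at PBE0-D3(BJ)/def2-SVP and 20.4 kcal/mol at ωB97M-V/def2-TZVP.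

I measure each of these against the geometry's own level. First, with B3LYP-D3(BJ)/def2-SVP as the reference, B3LYP/6-31G(d)//B3LYP-D3(BJ)/def2-SVP gives a barrier, counted from the separated molecules, that is 6.1 kcal/mol higher, in electronic energy in the gas phase. Second, with B3LYP-D3(BJ)/def2-SVP as the reference, M06-2X/6-311+G(d,p)//B3LYP-D3(BJ)/def2-SVP gives a barrier, counted from the separated molecules, that is 5.4 kcal/mol higher, in electronic energy in the gas phase. Third, with B3LYP-D3(BJ)/def2-SVP as the reference, PBE0-D3(BJ)/def2-SVP//B3LYP-D3(BJ)/def2-SVP moves the barrier, counted from the separated molecules, by no more than 0.4 kcal/mol, in electronic energy in the gas phase: the two values count as about the same.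

That leaves the question of where the step leads, once the five-membered ring has closed.

The step shows a reaction energy of -21.2 kcal/mol in electronic energy between the minima at the two ends of the path at B3LYP-D3(BJ)/def2-SVP in the gas phase.

The step has a reaction energy of -25.7 kcal/mol in electronic energy between the minima at the two ends of the path at ωB97M-V/def2-TZVP//B3LYP-D3(BJ)/def2-SVP in the gas phase.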